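On the whiteboard we have a small nitroso alcohol: a quaternary carbon carrying two methyl groups, a nitroso group and a hydroxymethyl group. It falls apart into isobutene and nitrous acid.

`C[C:4](C)([N:3]=O)[CH2:6][OH:1]>>C[C:4](C)=[CH2:6].O=[N:3][OH:1]`

In the drawing O1-N3 forms, while C4-N3 breaks and C6-O1 breaks; the four reacting atoms make a ring of four at the transition state. For the isobutene and the nitrous acid, at the product end of the path the product molecules lie side by side in one complex.

In e, and in the order reactant end of the path, transition state, product end, the labelled atoms bear these IAO charges, at B3LYP-D3(BJ)/def2-SVP: N3 0.07, 0.21, 0.27; C4 0.09, -0.01, 0.06; C6 -0.03, -0.10, -0.34; O1 -0.52, -0.58, -0.35.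

We look at C4, the quaternary carbon that holds the two methyl groups and the nitroso nitrogen: on the way to the transition state C4 has become more negative by 0.10 e: the largest such shift among the labelled atoms. Its neighbour N3 is the nitrogen of the nitroso group, doubly bonded to its own oxygen, and the largest shift toward positive charge among the labelled atoms on the way to the transition state is N3's: 0.14 e. The larger part of the shift in charge on the labelled atoms takes place after the transition state.

Bond by bond, the Wiberg order (IAO basis, at B3LYP-D3(BJ)/def2-SVP) at the reactant end of the path, the transition state, the product end: O1-N3 0.00, 0.53, 1.16; C4-N3 0.94, 0.33, 0.00; C6-O1 1.00, 0.33, 0.01; C4-C6 0.94, 1.39, 1.86.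

C6-O1 is the bond between the methylene carbon and the hydroxyl oxygen, and O1-N3 is the link that makes that same oxygen part of nitrous acid; at the transition state C6-O1, which breaks, has gone through 68% of its change in bond order, the most among the bonds that form or break, and O1-N3, which forms, through 45%, the least. Reactant end of the path, transition state, product end: in that order, the sum of the Wiberg orders of the changing bonds that end at one atom: C4 (C4-N3 and C4-C6): 1.88, 1.72, 1.86, the transition state's the lowest of the three; N3 (O1-N3 and C4-N3): 0.94, 0.86, 1.16, the transition state's neither the lowest nor the highest of the three by as much as 0.10.

For the passage of the hydroxyl group from the methylene carbon to the nitroso nitrogen through that four-membered ring, the calculation gives us a 68.6 kcal/mol barrier in electronic energy above the minimum at the reactant end of the path at ωB97M-V/def2-TZVP//B3LYP-D3(BJ)/def2-SVP in the gas phase.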